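The reaction as drawn, `FC(F)[c:5]1nc[cH:1][n:9][n:6]1.O=[N+]([O-])c1cccc([C:4]#[CH:2])c1>>O=[N+]([O-])c1cccc(-[c:4]2[c:5](C(F)F)nc[cH:1][cH:2]2)c1.[N:9]#[N:6]`, has a difluoromethyl group on C5 of the triazine ring and a nitrophenyl ring on C4 of the alkyne. The step drawn here, read from left to right, is a Diels-Alder reaction of a triazine or pyridazine with an alkyne in which dinitrogen leaves in the same kinetic step. From the saddle point the path followed at this level leads down to the aromatic ring and dinitrogen and passes the bicyclic adduct's geometry without stopping at a minimum. The triazine `FC(F)[c:5]1nc[cH:1][n:9][n:6]1` is a six-membered ring of three nitrogen and three carbon atoms. C5 is bonded to N6 and to the unlabelled ring nitrogen. N6 is bonded to N9, and N9 is bonded to C1, which carries one hydrogen and is bonded to the unlabelled ring carbon. The alkyne `[CH:2]#[C:4]c1cccc([N+](=O)[O-])c1` has one hydrogen on C2, and on its benzene ring the nitro group stands meta to the triple bond. Two new bonds join the molecules: C5-C4 forms and C1-C2 forms. Two bonds of the triazine ring are lost: C5-N6 breaks and N9-C1 breaks. N6 and N9, bonded to each other on both sides of the drawing, make up the dinitrogen `N#N`. The pyridine `O=[N+]([O-])c1cccc(-[c:4]2[cH:2][cH:1]cn[c:5]2C(F)F)c1` has the two alkyne carbons C4 and C2 as ring neighbours, and its ring nitrogen, the unlabelled one, is bonded to C5. Each barrier stands above the separated molecules; a solvent model enters by single points alone, on the geometries optimised in the gas phase; one level serves throughout, B3LYP-D3(BJ)/def2-SVP, and the energies are electronic. For this step a barrier of 18.4 kcal/mol in a conductor-like polarizable continuum model of acetonitrile stands beside one of 18.8 kcal/mol in the SMD (solvation model based on density) continuum model of acetonitrile: the change of model shifts the barrier by +0.4 kcal/mol. With 208 steps of this class counted, eight of ten shifts lie from +0.4 kcal/mol to +1.4 kcal/mol, around a median of +0.9 kcal/mol; this step, itself counted, lies at the lower edge of that span. With a further step of the class in view, add 0.9 kcal/mol to its barrier in the conductor-like model of acetonitrile to estimate the one in the SMD model of acetonitrile; the margin that goes with the estimate is 0.5 kcal/mol (so far does the span reach from its median); the margin tells how well the one model's barrier can stand in for the other's, nothing on either model's accuracy; with 0.5 kcal/mol of margin on 0.9 kcal/mol, eight cases of ten share the sign of the shift, while its size runs from +0.4 kcal/mol to +1.4 kcal/mol. Taking this step as the case, 18.4 kcal/mol plus 0.9 kcal/mol is 19.3 kcal/mol, and the calculation in the SMD model of acetonitrile has 18.8 kcal/mol, a distance of 0.5 kcal/mol, inside the margin; had nothing been added, only 0.4 kcal/mol would lie between the two: this step is served better without the rule. On the same geometries the more reliable ωB97M-V/def2-TZVP puts this step's gas-phase barrier 7.1 kcal/mol higher than B3LYP-D3(BJ)/def2-SVP does.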